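`N#CC[S@:6]([S:8][CH3:9])=[O:5]>>[CH2:9]=[S:8].N#CC[S:6][OH:5]`

`CC(C)(C)[S@:6]([S:8][CH3:9])=[O:5]>>[CH2:9]=[S:8].CC(C)(C)[S:6][OH:5]`

The pair shown is made of two reactions of a single class: from left to right as drawn, a syn elimination of a thiosulfinate over five centres, giving a thiocarbonyl compound and a sulfenic acid each time.

The single change between the two structures is the group on S6: cyanomethyl in the cyanomethyl member, tert-butyl in the tert-butyl member. The left-hand side of each reaction is one thiosulfinate molecule, in which S6 bears that group, a double bond to O5 and a single bond to S8, and S8 bears the methyl carbon C9, with H9 among its hydrogens. The right-hand side is two molecules: the thiocarbonyl compound of C9 and S8, identical for both members, and a sulfenic acid in which S6 is bonded to O5 and O5 to the former H9. H9-O5 is the new bond. H9-C9 and S8-S6 are lost. C9-S8 rises to a double bond, and S6-O5 drops to a single bond. On both sides the changed group stands directly on S6, an atom whose bonds change, and on the right-hand side it belongs to the sulfenic acid.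

A difference of 1.0 kcal/mol or less is too close to call; above that, the lower reaction energy is the more negative or less positive one; in the solvent model no structure is relaxed again: reactants and products stand as optimised in the gas phase; for both members the reaction energy is taken between the separate, relaxed molecules of the two sides, right-hand side less left-hand side; the reaction energies compared are electronic ones, from the single level B3LYP-D3(BJ)/def2-SVP. For the reaction energy in the gas phase the calculation returns 19.6 kcal/mol for the cyanomethyl member and 23.8 kcal/mol for the tert-butyl member: a difference of 4.2 kcal/mol, and the cyanomethyl member lies lower. The cyanomethyl member's reaction energy in a conductor-like polarizable continuum model of toluene amounts to 18.6 kcal/mol, the tert-butyl member's to 22.6 kcal/mol; the cyanomethyl member's reaction energy is the lower of the two, by 4.0 kcal/mol. The tert-butyl member's reaction energy less the cyanomethyl member's equals the energy of an exchange on paper, in which the tert-butyl member's reaction runs forwards and the cyanomethyl member's backwards. From the gas phase to the conductor-like model of toluene, -1.0 kcal/mol is the shift of the cyanomethyl member's reaction energy and -1.2 kcal/mol that of the tert-butyl member's; the difference was +4.2 kcal/mol and becomes +4.0 kcal/mol: a change of 0.2 kcal/mol. The count for this class covers 64 pairs built from 51 reactions: one reaction energy shifts by 1.2 kcal/mol and a pair's difference by 0.2 kcal/mol (median sizes); in eight pairs out of ten the difference changes by 0.7 kcal/mol at most; of 52 pairs with a lower member in the gas phase, that member is still the lower in the conductor-like model of toluene in 49, the other one in none, and the call is too close in 3; that count includes this pair. Looking ahead to the next pair of this class, carry the difference in the gas phase over unchanged; eight times out of ten the difference in the conductor-like model of toluene lies within 0.7 kcal/mol of that; the ranking is kept in 49 of 52 ranked pairs; the 0.2 kcal/mol of a difference compares with 1.2 kcal/mol for a reaction energy on its own: at least double; the counts compare one setting with the other and give no verdict on the continuum model. For this pair the rule is off by 0.2 kcal/mol, a miss within the 0.7 kcal/mol that covers eight pairs in ten; and the cyanomethyl member keeps the lower reaction energy from the gas phase to the conductor-like model of toluene.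

How often such an estimate holds was counted on some computed cases of the class; for further cases it may hold less often.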